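The bonds to be made and broken are read from the labelled reaction `FC(F)(F)OC[C:4]#[CH:2].C[S:7][OH:3]>>C[S@@:7](/[CH:2]=[CH:4]/COC(F)(F)F)=[O:3]`. As drawn, from left to right, this step is a syn addition of a sulfenic acid to an alkyne over five centres, giving the vinyl sulfoxide. On the product side C2-S7 is a new bond; H3 passes from O3 to C4, where C4-H3 is a new bond and O3-H3 is lost. One reactant, `[CH:2]#[C:4]COC(F)(F)F`, is a terminal alkyne: C2 is its end carbon and bears one hydrogen, and C4 bears a methylene group whose oxygen carries the trifluoromethyl group. The other reactant, `C[S:7][OH:3]`, is the sulfenic acid, in which S7 bears a methyl group and O3, and O3 bears H3. The product, `C[S@:7](=[O:3])/[CH:2]=[CH:4]/COC(F)(F)F`, is the vinyl sulfoxide. C4-C2, drawn triple in the alkyne, is drawn double there. C2 bears S7 and one hydrogen, and C4 bears the former H3 and the methylene group. Across C4-C2 the drawing places S7 trans to the methylene group. In the product S7 bears the methyl group, C2 and O3, and the sulfur-oxygen bond, drawn single in the acid, is drawn double. S7 is drawn as a stereocentre with a defined configuration. Reaction energies are differences between the separate, relaxed molecules of the two sides; both levels are run on one set of geometries, from B3LYP-D3(BJ)/def2-SVP; all energies are electronic energies in the gas phase. This step's reaction energy is -29.3 kcal/mol at B3LYP-D3(BJ)/def2-SVP and -34.8 kcal/mol at ωB97M-V/def2-TZVP, a shift of -5.5 kcal/mol. In this class, with 289 steps counted, the median shift is -4.4 kcal/mol and eight of ten fall between -5.1 kcal/mol and -2.8 kcal/mol; among those counted, this step lies under that span. For a further step in this class, the estimate of the reaction energy at ωB97M-V/def2-TZVP is the value at B3LYP-D3(BJ)/def2-SVP less 4.4 kcal/mol, give or take 1.6 kcal/mol (how far the span above reaches from its median); what the margin covers is the shift's spread among the counted steps, not the error of either level. For this step the rule yields -29.3 kcal/mol less 4.4 kcal/mol, that is -33.7 kcal/mol, where ωB97M-V/def2-TZVP gives -34.8 kcal/mol, a gap of 1.1 kcal/mol, inside the margin; since the margin is the span's longer side, a step beyond the end nearer the median can still lie inside it.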